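Question: for the reaction `C/[N:6]=[C:5](C)/[C:4](C)=[C:9](\N)O>>C[N:6]1[C:5](C)=[C:4](C)[C:9]1(N)O`, how high is the barrier, and how far does that number differ from one level of theory to the next?

In the reactant, N6 carries a methyl group and is double-bonded to C5, which carries a methyl group too. C4 also bears a methyl group, and its double bond runs to C9, which carries an amino group and a hydroxyl group. The chain N6, C5, C4, C9 thus holds two double bonds in the reactant. In the product, C5-C4 is the one double bond left in that chain, and C9 has four single bonds. The new bond C9-N6 forms, C9-C4 drops to a single bond, C5-C4 rises to a double bond, and C5-N6 drops to a single bond. The methyl, amino and hydroxyl groups stay on their atoms.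

At the saddle point the reacting atoms form a ring of four atoms. The saddle point and the minima on both sides were optimised at B3LYP-D3(BJ)/def2-SVP, and each other level named below is a single point on those structures. How high is the barrier at the level of the optimisation, and what is the reaction energy? What do the other two levels give for the same two quantities, and what shift does each barrier carry?

What follows is electronic energy at B3LYP-D3(BJ)/def2-SVP in the gas phase wherever nothing else is named, with each barrier counted from the minimum at the reactant end of the path. The calculation gives the step a barrier of 38.9 kcal/mol in electronic energy above the minimum at the reactant end of the path at B3LYP-D3(BJ)/def2-SVP in the gas phase. The two ends of the path are separated by a 24.1 kcal/mol reaction energy in electronic energy between the minima at the two ends of the path at B3LYP-D3(BJ)/def2-SVP in the gas phase.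

The next level to take keeps the same basis set and leaves the dispersion term out. The step now comes out with a barrier of 38.8 kcal/mol in electronic energy above the minimum at the reactant end of the path at B3LYP/def2-SVP//B3LYP-D3(BJ)/def2-SVP in the gas phase. Its two ends are separated by a 23.7 kcal/mol reaction energy in electronic energy between the minima at the two ends of the path at B3LYP/def2-SVP//B3LYP-D3(BJ)/def2-SVP in the gas phase. At B3LYP-D3(BJ)/def2-SVP, in electronic energy, the D3(BJ) dispersion term moves the barrier, counted from the minimum at the reactant end of the path, by 0.2 kcal/mol, which counts as about the same.

The remaining level brings another functional and another basis set to the same structures. Computed for the step is a barrier of 39.4 kcal/mol in electronic energy above the minimum at the reactant end of the path at M06-2X/def2-TZVP//B3LYP-D3(BJ)/def2-SVP in the gas phase. For its two ends the same geometries yield an 18.5 kcal/mol reaction energy in electronic energy between the minima at the two ends of the path at M06-2X/def2-TZVP//B3LYP-D3(BJ)/def2-SVP in the gas phase. As for the shift, going from B3LYP-D3(BJ)/def2-SVP to M06-2X/def2-TZVP//B3LYP-D3(BJ)/def2-SVP, in electronic energy in the gas phase, moves the barrier, counted from the minimum at the reactant end of the path, by 0.5 kcal/mol, which counts as about the same.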